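`Br[C:2]#[N+:7][O-:5].COC[CH:1]=[CH2:6]`

Let us start with the bonds. C2-C6 forms and O5-C1 forms, and those are the only new bonds we have to draw. Here are the two molecules: `Br[C:2]#[N+:7][O-:5]` and `COC[CH:1]=[CH2:6]`. In one of them C2 carries the bromine and is triply bonded to N7, and N7 holds O5 with its formal negative charge. In the other, C1 bears the methoxymethyl group and C6 is the methylene end of the double bond. C2-N7 drops to a double bond, C6-C1 drops to a single bond, and we arrive at `COC[C@H:1]1[O:5][N:7]=[C:2](Br)[CH2:6]1`. At the saddle point the reacting atoms form a ring of five atoms.

The geometries we are talking about, saddle point and minima on both sides, were optimised at B3LYP-D3(BJ)/def2-SVP in the gas phase. Every other level we bring in is a single point on those same structures.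

Now the questions we want on the board. How high is the barrier at the geometry's own level? What does each of the other levels make of that saddle point? And how many kilocalories lie between one name and the next?

One convention before any number: what follows is electronic energy at B3LYP-D3(BJ)/def2-SVP in the gas phase wherever nothing else is named, with each barrier counted from the separated molecules.

We take the levels one functional after another, and within each functional one basis set after another. For this cycloaddition, keeping the structures of the saddle point and of the minima on both sides as B3LYP-D3(BJ)/def2-SVP gave them, the barrier in electronic energy above the separated molecules in the gas phase is 5.2 kcal/mol at B3LYP-D3(BJ)/def2-SVP, 6.7 kcal/mol at B3LYP-D3(BJ)/def2-TZVP, 7.3 kcal/mol at PBE0-D3(BJ)/def2-TZVP, 9.5 kcal/mol at ωB97X-D/def2-SVP and 11.3 kcal/mol at ωB97X-D/def2-TZVP.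

The reaction energies get a paragraph of their own. For the ring closure the geometry's own level yields a reaction energy in electronic energy between the separate, relaxed molecules of the two sides at B3LYP-D3(BJ)/def2-SVP in the gas phase that comes to -53.7 kcal/mol. Next we write down a reaction energy in electronic energy between the separate, relaxed molecules of the two sides at B3LYP-D3(BJ)/def2-TZVP//B3LYP-D3(BJ)/def2-SVP in the gas phase that comes to -50.6 kcal/mol. Then comes a reaction energy in electronic energy between the separate, relaxed molecules of the two sides at PBE0-D3(BJ)/def2-TZVP//B3LYP-D3(BJ)/def2-SVP in the gas phase that comes to -58.4 kcal/mol. Beside it stands a reaction energy in electronic energy between the separate, relaxed molecules of the two sides at ωB97X-D/def2-SVP//B3LYP-D3(BJ)/def2-SVP in the gas phase that comes to -59.5 kcal/mol. The remaining entry is a reaction energy in electronic energy between the separate, relaxed molecules of the two sides at ωB97X-D/def2-TZVP//B3LYP-D3(BJ)/def2-SVP in the gas phase that comes to -56.1 kcal/mol.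

Now the shifts of the barrier against the geometry's own level, in the same order. To begin, going from B3LYP-D3(BJ)/def2-SVP to B3LYP-D3(BJ)/def2-TZVP//B3LYP-D3(BJ)/def2-SVP, in electronic energy in the gas phase, raises the barrier, counted from the separated molecules, by 1.4 kcal/mol. With the next name, going from B3LYP-D3(BJ)/def2-SVP to PBE0-D3(BJ)/def2-TZVP//B3LYP-D3(BJ)/def2-SVP, in electronic energy in the gas phase, raises the barrier, counted from the separated molecules, by 2.0 kcal/mol. Then, going from B3LYP-D3(BJ)/def2-SVP to ωB97X-D/def2-SVP//B3LYP-D3(BJ)/def2-SVP, in electronic energy in the gas phase, raises the barrier, counted from the separated molecules, by 4.3 kcal/mol. And to close the row, going from B3LYP-D3(BJ)/def2-SVP to ωB97X-D/def2-TZVP//B3LYP-D3(BJ)/def2-SVP, in electronic energy in the gas phase, raises the barrier, counted from the separated molecules, by 6.1 kcal/mol.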